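In `COc1ccc([C:8]#[N+:9][O-:3])cc1.C[C:2]#[C:7]Br>>COc1ccc(-[c:8]2[n:9][o:3][c:2](C)[c:7]2Br)cc1` I have to make two bonds: C8-C7 and O3-C2. Nothing is cut outright as drawn. C8-N9 is a triple bond in `COc1ccc([C:8]#[N+:9][O-:3])cc1` and a ring bond in `COc1ccc(-[c:8]2[n:9][o:3][c:2](C)[c:7]2Br)cc1`. C7-C2 is a triple bond in `C[C:2]#[C:7]Br` and a ring bond in that same product. N9-O3 stays joined. The new ring holds C8, N9, O3, C2 and C7, five atoms. The aryl group stays on C8, the methyl group on C2, the bromine on C7. The step drawn here, read from left to right, is a 1,3-dipolar cycloaddition of a nitrile oxide to an alkyne.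

How high is the climb to the saddle point? And which number do I call the barrier? One saddle point can carry several correct numbers. I start by fixing the convention. The level is ωB97M-V/def2-TZVP//B3LYP-D3(BJ)/def2-SVP in the gas phase, the energies are given in electronic energy and a barrier is counted from the separated molecules, unless something else is named. On that footing the step has a 15.2 kcal/mol barrier at ωB97M-V/def2-TZVP//B3LYP-D3(BJ)/def2-SVP in the gas phase, in electronic energy, above the separated molecules.

Now I walk through the kinds of energy, one at a time. With the zero-point term in place, I write down a 15.6 kcal/mol barrier at ωB97M-V/def2-TZVP//B3LYP-D3(BJ)/def2-SVP in the gas phase, in electronic energy with zero-point energy, above the separated molecules. Next I note a 15.4 kcal/mol barrier at ωB97M-V/def2-TZVP//B3LYP-D3(BJ)/def2-SVP in the gas phase, in enthalpy, above the separated molecules. Free energy comes now, and I write down a 26.8 kcal/mol barrier at ωB97M-V/def2-TZVP//B3LYP-D3(BJ)/def2-SVP in the gas phase, in free energy (harmonic, 1 atm), above the separated molecules. I swap the treatment of the low modes and get a 27.9 kcal/mol barrier at ωB97M-V/def2-TZVP//B3LYP-D3(BJ)/def2-SVP in the gas phase, in free energy (low modes after Grimme, 1 atm), above the separated molecules. The standard state of a free energy is the reference concentration of each dissolved species, the state in which its free energy is quoted. I change the standard state and get a 24.9 kcal/mol barrier at ωB97M-V/def2-TZVP//B3LYP-D3(BJ)/def2-SVP in the gas phase, in free energy (harmonic, 1 M), above the separated molecules. With the Grimme low modes on that same state, I get a 26.1 kcal/mol barrier at ωB97M-V/def2-TZVP//B3LYP-D3(BJ)/def2-SVP in the gas phase, in free energy (low modes after Grimme, 1 M), above the separated molecules.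

Now I hold the geometries still and change only the method. One set of structures, the saddle point and the minima on both sides as optimised at B3LYP-D3(BJ)/def2-SVP, gives a barrier in electronic energy above the separated molecules in the gas phase of 11.5 kcal/mol at B3LYP-D3(BJ)/def2-SVP, 15.3 kcal/mol at M06-2X/6-31G(d), 14.1 kcal/mol at PBE0-D3(BJ)/def2-TZVP, 18.4 kcal/mol at ωB97X-D/def2-TZVP and 15.2 kcal/mol at ωB97M-V/def2-TZVP. I set each one against the geometry's own level. Taking them in turn, in electronic energy in the gas phase, the change from B3LYP-D3(BJ)/def2-SVP to M06-2X/6-31G(d)//B3LYP-D3(BJ)/def2-SVP raises the barrier, counted from the separated molecules, by 3.8 kcal/mol. Next, in electronic energy in the gas phase, the change from B3LYP-D3(BJ)/def2-SVP to PBE0-D3(BJ)/def2-TZVP//B3LYP-D3(BJ)/def2-SVP raises the barrier, counted from the separated molecules, by 2.6 kcal/mol. And then, in electronic energy in the gas phase, the change from B3LYP-D3(BJ)/def2-SVP to ωB97X-D/def2-TZVP//B3LYP-D3(BJ)/def2-SVP raises the barrier, counted from the separated molecules, by 6.9 kcal/mol.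

Where does the step lead? The path has a reaction energy of -75.1 kcal/mol at B3LYP-D3(BJ)/def2-SVP in the gas phase, in electronic energy, between the minima at the two ends of the path. The step ends with a reaction energy of -81.3 kcal/mol at ωB97M-V/def2-TZVP//B3LYP-D3(BJ)/def2-SVP in the gas phase, in electronic energy, between the minima at the two ends of the path.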